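The neighbours of the turning bond come first in this case, `O(C)c1c[c:1]([Cl:6])[c:8](-[c:4]2[n:5]c(-c3ccncc3)s[c:7]2C(=[O:3])OCC)[cH:2]c1`, where C4-C8 joins a thiazole to a benzene ring. Around C4-C8, N5 is bare, C7 bears an acyl carbon, C2 bears a hydrogen and C1 bears a chlorine. The acyl carbon belongs to an ethyl ester whose carbonyl oxygen is O3, and H2 is the hydrogen on C2. The geometries and energies rest on a neural network potential named OrbMol v2. On the thiazole, C7 stands between C4 and the ring sulfur, and N5 is the ring nitrogen. Further out, a pyridine ring hangs from the thiazole carbon between sulfur and N5, and a methoxy group stands on the benzene ring opposite C8. Bonds stay as drawn throughout, and start and end carry the same drawing. What happens here is a turn about the bond that joins two aromatic rings, through the plane. The drawing leaves several matters open. Which atoms must pass each other on the way through? How far from the plane do the rings rest on either side? What happens to the carbonyl oxygen and the chlorine as they go by? Does the ring bond stretch, or do its angles give way? What does the passage cost, and which end, if either, lies lower?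

The shape at the three points comes first. Going through the plane brings C7 past C2 and N5 past C1. The twist of one ring against the other is about 65° in the form it leaves, 3° at the transition state and about 70° in the form it reaches. The dihedral angle C7-C4-C8-C1 is 174° at the transition state. The potential was built to copy ωB97M-V with def2-TZVPD. The two contacts at the top of the path are these. Where C7 passes C2, O3···H2 closes to 1.96 Å at the saddle. Where N5 passes C1, N5···Cl6 closes to 2.85 Å at the transition state. The bond and its neighbouring angle complete the geometry. C4-C8 is 1.48 Å in the form it leaves, 1.49 Å in the transition structure and 1.48 Å in the form it reaches. The angle N5-C4-C8 moves from 119° in the form it leaves to 117° at the transition state and to 119° in the form it reaches. The energies follow from the same path. The measure is gas-phase electronic energy, from the first minimum, save where noted. The passage carries a barrier of 9.4 kcal/mol in electronic energy. The path was traced from one initial conformer. Taken as free energy, the same step costs 10.5 kcal/mol as the free energy of activation at 298 K (Grimme's treatment of low modes). The two ends remain to be compared. The end minus the start is 0.1 kcal/mol in electronic energy, too little to call one the lower. In free energy at 298 K the end lies at -0.3 kcal/mol against the start. One further route around the bond remains in the drawing. The passage with C7 facing C1 was not computed.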